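Let us put the step on the board and read it slowly: `N#Cc1cccc(-c2cn[c:7]([N:6]=[N+:3]=[N-:2])[n:8]c2)c1>>N#Cc1cccc(-c2cn[c:7]3[n:6][n:3][n:2][n:8]3c2)c1`.

One bond has to be made, N8-N2, and nothing drawn here has to be broken. N2 is the end of the chain N6, N3, N2 on C7, and it carries the formal negative charge on the left; N3 carries the formal positive one. N8 is the ring nitrogen bonded to C7, so the new bond ties the end of the chain back to a neighbour of its point of attachment. Further bonds change their order. C7-N6, a single bond on the left, gains double-bond character. N3-N2 gives up bond order on becoming aromatic, though it stays double in the Kekulé form, where N6-N3 and C7-N8 drop to single bonds. On the right, C7, N6, N3, N2 and N8 make up a new five-membered ring, fused to the six-membered ring through C7 and N8, and the formal charges are gone. The benzene ring with its cyano group has no bond among those that change.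

The step drawn here, read from left to right, is an azide-tetrazole ring closure.

The saddle point and the minima on both sides were optimised at B3LYP-D3(BJ)/def2-SVP, and every other level is a single point on those geometries. How high does the saddle point stand above the reactant? How far does that number differ from level to level? And what separates the two ends of the step?

We fix our convention now: unless something else is named, an energy here is an electronic energy at B3LYP-D3(BJ)/def2-SVP in the gas phase, and a barrier is counted from the reactant at its lowest located minimum. For the climb at the geometry's own level, the calculation has a barrier in electronic energy above the reactant at its lowest located minimum at B3LYP-D3(BJ)/def2-SVP in the gas phase that comes to 25.2 kcal/mol.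

We begin the single points with the one that shares the geometry's basis set, which brings a barrier in electronic energy above the reactant at its lowest located minimum at PBE0-D3(BJ)/def2-SVP//B3LYP-D3(BJ)/def2-SVP in the gas phase that comes to 25.4 kcal/mol. Next on the board comes a barrier in electronic energy above the reactant at its lowest located minimum at ωB97X-D/def2-TZVP//B3LYP-D3(BJ)/def2-SVP in the gas phase that comes to 26.2 kcal/mol. The remaining single point brings a barrier in electronic energy above the reactant at its lowest located minimum at M06-2X/6-31G(d)//B3LYP-D3(BJ)/def2-SVP in the gas phase that comes to 25.6 kcal/mol.

Now the two ends of the step, from the open chain to the closed ring. The geometry's own level gives a 7.1 kcal/mol reaction energy in electronic energy between the separate, relaxed molecules of the two sides at B3LYP-D3(BJ)/def2-SVP in the gas phase. In the same order as before, we write down a 3.1 kcal/mol reaction energy in electronic energy between the separate, relaxed molecules of the two sides at PBE0-D3(BJ)/def2-SVP//B3LYP-D3(BJ)/def2-SVP in the gas phase. Beneath it goes a 3.1 kcal/mol reaction energy in electronic energy between the separate, relaxed molecules of the two sides at ωB97X-D/def2-TZVP//B3LYP-D3(BJ)/def2-SVP in the gas phase. The column closes with a 1.3 kcal/mol reaction energy in electronic energy between the separate, relaxed molecules of the two sides at M06-2X/6-31G(d)//B3LYP-D3(BJ)/def2-SVP in the gas phase.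

We return to the barrier and set each single point beside the geometry's own level, keeping that order.

In electronic energy in the gas phase, the change from B3LYP-D3(BJ)/def2-SVP to PBE0-D3(BJ)/def2-SVP//B3LYP-D3(BJ)/def2-SVP moves the barrier, counted from the reactant at its lowest located minimum, by 0.2 kcal/mol, which counts as about the same. In electronic energy in the gas phase, the change from B3LYP-D3(BJ)/def2-SVP to ωB97X-D/def2-TZVP//B3LYP-D3(BJ)/def2-SVP moves the barrier, counted from the reactant at its lowest located minimum, by 1.0 kcal/mol, which counts as about the same. In electronic energy in the gas phase, the change from B3LYP-D3(BJ)/def2-SVP to M06-2X/6-31G(d)//B3LYP-D3(BJ)/def2-SVP moves the barrier, counted from the reactant at its lowest located minimum, by 0.4 kcal/mol, which counts as about the same.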